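`CCC[N+:6]([BH-:4](C)C)=[C:7](C)C>>CCC[N:6]([B:4](C)C)[CH:7](C)C`

`C[BH-:4](C)[N+:6](C(F)F)=[C:7](C)C>>C[B:4](C)[N:6](C(F)F)[CH:7](C)C`

The pair shown is made of two reactions of a single class: from left to right as drawn, a hydride shift from boron to carbon in the Lewis adduct of a borane and an imine each time.

Same in the propyl member and the difluoromethyl member: everything but one group. On the left-hand side of each stands a single molecule in which N6 is bonded to B4 and double-bonded to C7; B4 carries H4 and two methyl groups, C7 carries two methyl groups, and the formal charges are plus on N6 and minus on B4. On the right-hand side stands a single neutral molecule: B4 has three bonds in all, and C7 bears the former H4. New on the right-hand side is H4-C7, which forms; gone is B4-H4, which breaks. C7-N6 is double on the left-hand side and single on the right-hand side. Both formal charges are gone. The one changed group is a straight three-carbon chain, joined through its end carbon, in the propyl member, and a carbon bearing two fluorines and one hydrogen in the difluoromethyl member. It sits on N6 on both sides of each reaction: directly on an atom whose bonds change, and two bonds from B4 and from C7.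

Both reaction energies are defined alike: the difference between the reactant and the product, each at its lowest located minimum, with the left-hand side subtracted; two reaction energies within 1.0 kcal/mol of each other are too close to call; otherwise the more negative one is named as the lower; reactants and products keep their gas-phase structures, and the solvent model is applied to these in a single-point calculation; neither the kind of energy nor the level changes: each number is an electronic reaction energy at B3LYP-D3(BJ)/def2-SVP.

For the reaction energy in the gas phase the calculation returns -29.6 kcal/mol for the propyl member and -36.3 kcal/mol for the difluoromethyl member; the difluoromethyl member's reaction energy is the lower of the two, by 6.7 kcal/mol.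

The propyl member's reaction energy in a conductor-like polarizable continuum model of acetonitrile amounts to -24.1 kcal/mol, the difluoromethyl member's to -32.4 kcal/mol: the difluoromethyl member is lower in reaction energy by 8.3 kcal/mol.

Run the difluoromethyl member's reaction forwards and the propyl member's backwards, on paper: the energy of that exchange is the difluoromethyl member's reaction energy less the propyl member's.

The shifts from the gas phase to the conductor-like model of acetonitrile are +5.5 kcal/mol (the propyl member) and +3.9 kcal/mol (the difluoromethyl member); with its sign, the difference is -6.7 kcal/mol before and -8.3 kcal/mol after the change, 1.6 kcal/mol apart.

For 115 pairs from 80 reactions of the class, this change of medium shifts a reaction energy by 5.5 kcal/mol and the difference within a pair by 0.6 kcal/mol, median sizes; in eight pairs out of ten the difference changes by at most 1.0 kcal/mol; ranking is possible in the gas phase for 79 pairs: in the conductor-like model of acetonitrile the ranking comes out the same in 69, opposite in none, too close to call in 10; this pair is part of that count.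

Given a further pair from this class, no correction is applied: the difference in the gas phase is taken over in the conductor-like model of acetonitrile, and eight times out of ten that misses by 1.0 kcal/mol or less; of the 79 ranked pairs the ranking survives in 69; one reaction energy alone shifts by 5.5 kcal/mol in the median, at least double the 0.6 kcal/mol of a difference; what is measured is the change of medium, not the error of the continuum model.

This pair: a change of 1.6 kcal/mol in the difference, outside the 1.0 kcal/mol that covers eight pairs in ten; the difluoromethyl member stays the lower member, in the gas phase and in the conductor-like model of acetonitrile.

How often such an estimate holds was counted on some computed cases of the class; for further cases it may hold less often.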